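Look first at what is drawn, and trust nothing else yet. In `COc1ccc(/[CH:7]=[CH:3]\[CH2:5][O:1][CH:6]=[CH2:4])cc1` the oxygen O1 carries two carbon groups. One is a vinyl group, in which C6 is double-bonded to the terminal methylene C4. The other is the methylene C5. C5 is joined to C3, and C3 is double-bonded to C7 in a cis alkene. C7 bears the para-methoxyphenyl ring, and no other group stands on the reacting chain.

What has to change? The reaction as drawn answers that: `COc1ccc(/[CH:7]=[CH:3]\[CH2:5][O:1][CH:6]=[CH2:4])cc1>>COc1ccc([C@@H:7]([CH2:4][CH:6]=[O:1])[CH:3]=[CH2:5])cc1`. C4-C7 forms and O1-C5 breaks. C6-O1 rises to a double bond and C5-C3 rises to a double bond. C4-C6 drops to a single bond and C3-C7 drops to a single bond. The product is an aldehyde with a new stereocentre at C7, which now carries the aryl ring, a vinyl group and the methylene C4 leading to the aldehyde carbon C6.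

Is there a fork here at all? The drawn bonds offer none, since both paths make and break the very same ones and arrive at the same drawn product. The fork lies in shape. The reacting atoms O1, C5, C3, C7, C4 and C6 form a ring of six atoms. On the chair path they lie at the saddle point roughly as in the chair form of cyclohexane, and on the boat path roughly as in its boat form. Two things have to be known, then: what barrier each path has, and what tells the two saddle points apart.

What can be argued from the structures alone? The forecaster reasoned that in a chair all six atoms would stagger. It reasoned that in a boat the ends of the two halves would lie over one another, with eclipsed torsions around the partly formed bonds. The forecaster argued that the cis alkene would put the aryl group on C7 on the inside of the ring in either shape. The forecaster expected that this would force a pseudoaxial aryl group in the chair and erode part of its advantage. The forecaster judged that the para-methoxyphenyl group would lower both barriers alike. The forecaster reasoned that the unsubstituted aldehyde end would push nothing toward the boat. The forecaster expected that the chair path would have the lower barrier, and it expected the margin between the paths to be reduced.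

The level is ωB97M-V/def2-TZVP//B3LYP-D3(BJ)/def2-SVP in the gas phase, the energies are given in electronic energy and a barrier is counted from the reactant at its lowest located minimum, unless something else is named. On the two barriers, the blind forecast that the chair path would have the lower barrier holds: the barrier in electronic energy above the reactant at its lowest located minimum at ωB97M-V/def2-TZVP//B3LYP-D3(BJ)/def2-SVP in the gas phase on the boat path, 40.4 kcal/mol, is higher than that on the chair path, 36.0 kcal/mol. The blind forecast of 3.0 kcal/mol for the gap by which the chair path would lie below the other, both barriers taken in electronic energy above the reactant at its lowest located minimum at ωB97M-V/def2-TZVP//B3LYP-D3(BJ)/def2-SVP in the gas phase, came out 1.4 kcal/mol too small, which counts as a hit.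

What do the two saddle points look like from inside? Bond orders are Wiberg bond orders in the IAO basis and charges are IAO charges, at B3LYP-D3(BJ)/def2-SVP. The transition state is central in both paths. How far has the breaking bond come on each path? O1-C5 has made 61% of its change in bond order at the chair transition state, and O1-C5 has made 66% of its change in bond order at the boat transition state. Set that bond beside the forming one, path by path. O1-C5 is further along than C4-C7 at the chair transition state, and at the boat transition state, C4-C7 is less advanced than O1-C5. Do the forming bond and the charges on the ring atoms tell the paths apart? The two paths are about the same in the share of its change in bond order that C4-C7 has made, the charge on C4, the charge on O1, the charge on C5 and the charge on C7, all at the transition state.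

Now the two paths side by side: the chair path is favoured over the boat path, of the paths computed, and the barrier in electronic energy above the reactant at its lowest located minimum at ωB97M-V/def2-TZVP//B3LYP-D3(BJ)/def2-SVP in the gas phase of the boat path lies 4.4 kcal/mol above that of the chair path. And what of the far end of each path? The reaction energy in electronic energy between the reactant and the product, each at its lowest located minimum at ωB97M-V/def2-TZVP//B3LYP-D3(BJ)/def2-SVP in the gas phase on the chair path, -13.7 kcal/mol, and that on the boat path, -14.5 kcal/mol, are about the same. How far does all this hang on the level? The barrier in electronic energy above the reactant at its lowest located minimum at B3LYP-D3(BJ)/def2-SVP in the gas phase on the boat path, 33.3 kcal/mol, is higher than that on the chair path, 30.3 kcal/mol.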